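Bonds to make and break, read off `N#Cc1ccc([C:7]2=[CH:9][CH2:3][S:4][CH:1]=[CH:6]2)cc1>>N#Cc1ccc(/[C:7]([CH:9]=[CH2:3])=[CH:6]/[CH:1]=[S:4])cc1`: S4-C3 has to break, and the drawing marks no bond formed between atoms that start apart. As drawn, from left to right, this step is a six-electron ring opening of a 2H-thiopyran, in which the bond from sulfur to the saturated ring carbon breaks, to an open-chain thiocarbonyl compound with a cis middle double bond. The reactant `N#Cc1ccc([C:7]2=[CH:9][CH2:3][S:4][CH:1]=[CH:6]2)cc1` is a six-membered ring of C7, C9, C3, S4, C1 and C6. S4 is the one heteroatom in the ring, and its two neighbours are the methylene carbon C3 and the alkene carbon C1. The ring holds two carbon-carbon double bonds, C7-C9 and C6-C1, joined through the single bond C7-C6. C7 carries the only substituent, a phenyl ring with a cyano group in the para position, while C9, C1 and C6 bear one hydrogen each. The product `[CH2:3]=[CH:9]/[C:7](=[CH:6]\[CH:1]=[S:4])c1ccc(C#N)cc1` is an open chain with S4 at one end and C3 at the other. S4-C1 rises to a double bond, which makes S4 a terminal thiocarbonyl sulfur on a carbon with one hydrogen. C3-C9 rises to a double bond, and C3 is now a terminal methylene end. C7-C6 rises to a double bond. C9-C7 drops to a single bond, and C6-C1 drops to a single bond as well. On geometries from B3LYP-D3(BJ)/def2-SVP throughout: electronic energies in the gas phase, with barriers from the reactant at its lowest located minimum. 25.2 kcal/mol at B3LYP-D3(BJ)/def2-SVP, 25.5 kcal/mol at B3LYP-D3(BJ)/def2-TZVP: this step's barrier moves by +0.3 kcal/mol between the two. Computed alike, 290 steps of its class show a median move of +0.3 kcal/mol; between +0.1 kcal/mol and +0.7 kcal/mol fall eight of ten moves: this step lies inside that span. The class's median move is small, +0.3 kcal/mol, so it is the allowance that counts; take the barrier at B3LYP-D3(BJ)/def2-SVP of a next step computed alike and add the median of its class; the barrier at B3LYP-D3(BJ)/def2-TZVP should lie within 0.4 kcal/mol of that: in the class itself that held for eight of ten or more of the steps. With no median added, this step's two barriers, 25.2 kcal/mol and 25.5 kcal/mol, are 0.3 kcal/mol apart; after the median is added the sum, 25.5 kcal/mol, stands 0.0 kcal/mol away, within the allowance. The 290 steps counted include this step. With the geometries unchanged, a better level, ωB97M-V/def2-TZVP, gives this step a barrier of 33.1 kcal/mol.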